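In `CC[C:6]#[N+:3][CH2-:1]` the methylene end C1 carries a formal negative charge and stands next to N3, which carries the formal positive charge, while the carbon at the other end, C6, bears an ethyl group. In `C[C:4]#[C:2]Br` the triple bond joins C4, which bears a methyl group, to C2, which bears the bromine. Neither alkyne carbon bears a hydrogen. The two carbon ends of the one molecule can pair with the two alkyne carbons in two ways, and each way joins carbon to carbon at both ends of the alkyne. On the bromo-bearing carbon at substituted carbon path, C6-C2 and C1-C4 form, as in `CC[C:6]#[N+:3][CH2-:1].C[C:4]#[C:2]Br>>CC[C:6]1=[N:3][CH2:1][C:4](C)=[C:2]1Br`, and the bromine ends up on the ring carbon beside the ethyl-bearing C6. On the bromo-bearing carbon at unsubstituted carbon path, C6-C4 and C1-C2 form, as in `CC[C:6]#[N+:3][CH2-:1].C[C:4]#[C:2]Br>>CC[C:6]1=[N:3][CH2:1][C:2](Br)=[C:4]1C`, and the bromine ends up on the ring carbon beside the methylene carbon C1. Each path makes two new bonds, and on each the bond between C2 and C4 drops to a double bond, as does the bond between N3 and C6. Either product is drawn as a five-membered ring.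

The forecaster reasoned that the filled orbital of the dipole would meet the empty orbital of the alkyne, and that the main question would be which alkyne carbon should receive C1. It reasoned that bromine should concentrate positive character on C2 and should make C2 the site of attack by C1. The forecaster argued that the methyl group should make C4 a poorer site for that attack and a better partner for C6. It thought that bromine should sit better beside the unsubstituted methylene end than beside the ethyl-bearing C6. The forecaster expected that the bromo-bearing carbon at unsubstituted carbon path would have the lower barrier.

What follows is electronic energy at ωB97M-V/def2-TZVP on geometries from B3LYP-D3(BJ)/def2-SVP in the gas phase wherever nothing else is named, with each barrier counted from the separated molecules. On the choice of path, the blind forecast that the bromo-bearing carbon at unsubstituted carbon path would have the lower barrier does not hold: the barrier in electronic energy above the separated molecules at ωB97M-V/def2-TZVP//B3LYP-D3(BJ)/def2-SVP in the gas phase on the bromo-bearing carbon at unsubstituted carbon path, 8.6 kcal/mol, and that on the bromo-bearing carbon at substituted carbon path, 8.9 kcal/mol, are about the same.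

Each transition state holds two forming bonds, one at each alkyne carbon, and these are the bonds to follow. By bond order is meant the Wiberg bond order in the IAO basis, at B3LYP-D3(BJ)/def2-SVP. The path that joins the bromine-bearing C2 to C6 comes up for inspection here. C6-C2 has made 18% of its change in bond order at the transition state of the bromo-bearing carbon at substituted carbon path, and C1-C4 has made 15% of its change in bond order. C6-C2 and C1-C4 are about equally far along at the transition state of the bromo-bearing carbon at substituted carbon path. Then comes the path that joins the bromine-bearing C2 to the methylene carbon C1. C1-C2 has made 18% of its change in bond order at the transition state of the bromo-bearing carbon at unsubstituted carbon path, and C6-C4 has made 16% of its change in bond order. At the transition state of the bromo-bearing carbon at unsubstituted carbon path, C1-C2 and C6-C4 are about equally far along. As for the position of the saddle points along the reaction, the transition state is early in both paths. Set side by side, the two paths are about the same in the mean share of their change in bond order that the two forming bonds have made and the synchronicity, all at the transition state.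

The heights of the two saddle points are the next question. In the calculation, the barrier in electronic energy above the separated molecules at ωB97M-V/def2-TZVP//B3LYP-D3(BJ)/def2-SVP in the gas phase of the bromo-bearing carbon at substituted carbon path and that of the bromo-bearing carbon at unsubstituted carbon path lie 0.3 kcal/mol apart, which counts as about the same. The bromo-bearing carbon at unsubstituted carbon path and the bromo-bearing carbon at substituted carbon path lie too close to name a winner. The method that supplied the geometries offers a second pair of barriers, and here the barrier in electronic energy above the separated molecules at B3LYP-D3(BJ)/def2-SVP in the gas phase on the bromo-bearing carbon at unsubstituted carbon path, 6.2 kcal/mol, and that on the bromo-bearing carbon at substituted carbon path, 5.8 kcal/mol, are about the same. For the two ring products, the reaction energy in electronic energy between the separate, relaxed molecules of the two sides at ωB97M-V/def2-TZVP//B3LYP-D3(BJ)/def2-SVP in the gas phase on the bromo-bearing carbon at unsubstituted carbon path, -102.9 kcal/mol, and that on the bromo-bearing carbon at substituted carbon path, -103.3 kcal/mol, are about the same.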